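`O=C1CC[N+:7](=[CH2:2])[N-:3]1.C[CH:4]=[CH2:9]`

Let us start with what we leave alone. Both reactions use the same dipole, `O=C1CC[N+:7](=[CH2:2])[N-:3]1`, with C2 doubly bonded to N7, a plus charge drawn on N7 and a minus charge on N3. Both partners bring the same kind of alkene: a methylene end, C9, doubly bonded to C4. We draw the step out once, for the methyl member: `O=C1CC[N+:7](=[CH2:2])[N-:3]1.C[CH:4]=[CH2:9]>>C[C@@H:4]1[N:3]2C(=O)CC[N:7]2[CH2:2][CH2:9]1`. Two bonds form, C2-C9 and N3-C4, and a new ring closes. C2-N7 drops to a single bond, and C9-C4 drops to a single bond.

Now the one change. The methyl member has `[CH2:9]=[CH:4]C` as its alkene, and the methylcarbamoyl member has `[CH2:9]=[CH:4]C(=O)NC`. The varied group stands on C4, an atom that gains a bond in this step. What does that swap do to the barrier? What happens at N3-C4, the new bond on the carbon that carries the group? What happens at C2-C9, on the methylene end? And how do the charges on the reacting carbons compare?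

We need one convention on the board before we name any energy: unless something else is named, barriers are counted from the separated molecules and given in electronic energy, in the gas phase, at ωB97M-V/def2-TZVP//B3LYP-D3(BJ)/def2-SVP. Each member's transition state is the endo one; the exo paths are not compared here. Turning to the calculation, from the methyl member to the methylcarbamoyl member the barrier in electronic energy above the separated molecules at ωB97M-V/def2-TZVP//B3LYP-D3(BJ)/def2-SVP in the gas phase goes down by 9.8 kcal/mol, from 10.1 kcal/mol to 0.3 kcal/mol.

Let us put the two transition states side by side. For the bonds and the charges, the bond orders are of Wiberg's kind, in the IAO basis and the charges are IAO charges, at B3LYP-D3(BJ)/def2-SVP. The group sits on C4. The bond to look at next is N3-C4. In the optimised structures, N3-C4 at the transition state of the methylcarbamoyl member, 2.41 Å, is longer than that bond at the transition state of the methyl member, 2.37 Å. Now we move across to the methylene end of the alkene, where C2-C9 at the transition state of the methylcarbamoyl member, 2.04 Å, is shorter than that bond at the transition state of the methyl member, 2.12 Å. Within the methylcarbamoyl member we can set the two new bonds against each other, and at the transition state of the methylcarbamoyl member, N3-C4 is less advanced than C2-C9. For the pair as a whole, the transition state is early in both members.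

Next we write the charges under the atoms. At the carbon that carries the group, the charge on C4 at the transition state of the methyl member, -0.07 e, is more positive than that at the transition state of the methylcarbamoyl member, -0.17 e. At the methylene end of the alkene, the charge on C9 at the transition state of the methylcarbamoyl member, -0.28 e, is more positive than that at the transition state of the methyl member, -0.32 e. On the dipole's carbon, the charge on C2 at the transition state of the methyl member, -0.16 e, and that at the transition state of the methylcarbamoyl member, -0.16 e, are about the same.

The step ends in a bicyclic product: `C[C@H]1CCN2CCC(=O)N12` for the methyl member and `CNC(=O)[C@H]1CCN2CCC(=O)N12` for the methylcarbamoyl member. At that end of the path, the reaction energy in electronic energy between the separate, relaxed molecules of the two sides at ωB97M-V/def2-TZVP//B3LYP-D3(BJ)/def2-SVP in the gas phase for the methyl member, -46.7 kcal/mol, is higher than that for the methylcarbamoyl member, -49.5 kcal/mol.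

We can also lay the barriers from the geometry's own level beside the ones we have: the barrier in electronic energy above the separated molecules at B3LYP-D3(BJ)/def2-SVP in the gas phase for the methyl member, 4.7 kcal/mol, is higher than that for the methylcarbamoyl member, -6.5 kcal/mol.

And the distance C2-C9 at the transition state, does it go along with the barrier here?

In this pair the lower barrier in electronic energy above the separated molecules at ωB97M-V/def2-TZVP//B3LYP-D3(BJ)/def2-SVP in the gas phase goes with the shorter C2-C9 distance at the transition state.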